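Bonds to account for in `c1ccncc1-c1nn(cc1/[CH:8]=[CH:1]/C(=O)c1c(cc(OC)cc1OC)OC)-c1ccccc1.[cH:9]1o[cH:3][cH:5][cH:7]1>>c1ccccc1-n1cc(c(-c2cnccc2)n1)[C@H:8]1[C@H:1](C(=O)c2c(OC)cc(cc2OC)OC)[C@@H:9]2O[C@H:3]1[CH:5]=[CH:7]2`: C8-C3 and C1-C9 are the two that form. C1-C8, C3-C5 and C7-C9 each drop to a single bond, and C5-C7 turns into a double bond. This is a Diels-Alder reaction.

Now the groups on the reacting atoms. C1 carries the ketone carbonyl, and the far side of that carbonyl is a phenyl ring with methoxy groups at both ortho positions and at para. C8 carries a pyrazole ring through one of its carbons; that pyrazole has a phenyl group on nitrogen and a pyridine ring on the carbon next to the attachment point. On the furan, C3 and C9 are the two carbons bonded to the ring oxygen, and each carries one hydrogen and no other group. So the two alkene carbons carry different groups, while C3 and C9 are alike as drawn. The product is bicyclic: a six-membered carbon ring bridged by the furan oxygen.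

Open questions. With such different groups on the alkene, do the two new bonds have the same length at the saddle point? How much bond character has each gained there, and what remains in the old alkene and furan bonds? Which partner gives up charge? How large is the barrier, and where does the step finish? Energies and coordinates rest on OrbMol v2, which is a neural network potential. The potential stands in for ωB97M-V/def2-TZVPD. Energies and geometries both carry a correction from a small network taught on similar steps at the potential's target DFT level.

Lengths come next. C8-C3 in the transition structure, 2.06 Å, is shorter than C1-C9, 2.15 Å. The product has a C8-C3 distance of 1.57 Å at the end of the path and C1-C9 measuring 1.55 Å at the end of the path.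

On to bond character. Wiberg bond orders and charges were computed with GFN2-xTB. The two new bonds show C8-C3 with a bond order of 0.38 in the transition state and C1-C9 with a bond order of 0.33. The alkene unit has C1-C8 with a bond order of 1.39. Around the furan ring come C3-C5 with a bond order of 1.30, C5-C7 with a bond order of 1.55 and C7-C9 with a bond order of 1.31.

Which way does charge move between the partners? The furan has given up electron density at the saddle point, and the substrate has taken up electron density at the saddle point.

Energies last. Barriers count from the complex of both partners, as gas-phase electronic energy. The computation gives an activation barrier of 29.0 kcal/mol for this step. The step finishes with a -4.8 kcal/mol reaction energy between the two end minima. The start is one located arrangement of the partners, in one conformer, which need not be the lowest. The carbonyl group on the alkene lies away from the diene (exo), and the other approach is not told here.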